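Let me begin with what the forecaster had in front of it. It saw the two structures, the bonds that change, the level and the medium. It saw no number of the calculation, no energy and no length. I want to walk the same road, one step at a time.

I write the step as `C/[C:7]([CH3:4])=[CH:2]/[CH:5]=[N:6]/c1ccncc1>>C[C:7](=[CH2:4])/[CH:2]=[CH:5]\[NH:6]c1ccncc1`.

The step drawn here, read from left to right, is a [1,5] sigmatropic shift of hydrogen from a methyl group, cis to the imine carbon and facing the lone pair of nitrogen, to the nitrogen of a 1-azadiene, giving a dienamine.

Now I read the atoms. H4 sits on C4, a methyl carbon. C4 is joined to C7, and C7 carries a second methyl group. C7 is double-bonded to C2. C2 is joined to C5, and C5 is double-bonded to N6. N6 bears the pyridine ring. So H4 has to travel from one end of this chain to the other. H4-C4 breaks. H4-N6 forms. The double bonds shift on the drawing as well. C7-C2 drops to a single bond and C4-C7 rises to a double bond. C5-N6 drops to a single bond and C2-C5 rises to a double bond.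

What would somebody make of that with nothing but the drawing? The forecaster reasoned that the hydrogen must bridge two atoms far apart. The forecaster thought that the chain must close into a quasi-cyclic arrangement while the pi system reorganises. Those demands should cost energy. The forecaster argued that the nitrogen would help, since a nitrogen-hydrogen bond is a strong bond to make. The forecaster judged that the barrier would sit under that of a purely carbon-based shift. The forecaster guessed one figure for that barrier. The forecaster assumed that the shift would be concerted. The forecaster concluded that the transition state would be central. The forecaster pictured an almost symmetric bridging hydrogen. The forecaster expected H4-C4 to come out a little longer than H4-N6.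

Now the calculation. Its saddle point has a single imaginary frequency of 1811i cm-1. I take one bond at a time. The breaking one starts from an H4-C4 distance of 1.10 Å at the reactant end of the path. In the optimised saddle geometry I find an H4-C4 distance of 1.40 Å at the transition state. The forecast of 1.42 Å for H4-C4 came out 0.02 Å too long, which counts as a hit. The forming one ends at an H4-N6 distance of 1.02 Å at the product end of the path. In the saddle geometry I find an H4-N6 distance of 1.33 Å at the transition state. The forecast of 1.33 Å for H4-N6 came out exactly right, which counts as a hit.

Lengths leave one question open: how far has each bond come? The bond orders are of Wiberg's kind, in the IAO basis and the charges are IAO charges, at B3LYP-D3(BJ)/def2-SVP. The two bonds at the hydrogen show an H4-N6 bond order of 0.44 at the transition state and an H4-C4 bond order of 0.45. In the chain I find a C4-C7 bond order of 1.34 and a C2-C5 bond order of 1.38. Beside those stand a C7-C2 bond order of 1.41 and a C5-N6 bond order of 1.46. I turn these into progress. H4-N6 has covered 49% of the way to its product bond order. H4-C4 has covered 53% of the way to its product bond order. On average the two forming and breaking bonds stand at 51% of their change in bond order. I note a synchronicity of 0.96 at the transition state. H4-C4 and H4-N6 are about equally far along at the transition state. The blind forecast that the transition state would be central holds: this is a central transition state.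

How is the motion shared in the imaginary mode? H4-N6 makes up 52% of the stretching of the two forming and breaking bonds in the imaginary mode. H4-C4 makes up 48% of the stretching of the two forming and breaking bonds in the imaginary mode.

Next the charges, atom by atom. H4 starts with a charge of 0.16 e on H4 at the reactant end of the path and moves on to a charge of 0.22 e on H4 at the transition state. C4 starts with a charge of -0.39 e on C4 at the reactant end of the path and moves on to a charge of -0.46 e on C4 at the transition state. N6 starts with a charge of -0.28 e on N6 at the reactant end of the path and moves on to a charge of -0.25 e on N6 at the transition state. Along the path the bonds change in one stage.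

I am ready for the energies. Here the level is ωB97M-V/def2-TZVP//B3LYP-D3(BJ)/def2-SVP in the gas phase, energies are told in electronic energy and a barrier is measured from the minimum at the reactant end of the path, save where something else is named. The two ends of the path come with a 1.1 kcal/mol reaction energy at ωB97M-V/def2-TZVP//B3LYP-D3(BJ)/def2-SVP in the gas phase, in electronic energy, between the minima at the two ends of the path.

Does the medium move the barrier? At B3LYP-D3(BJ)/def2-SVP, in electronic energy, the SMD (solvation model based on density) continuum model of toluene in place of the gas phase moves the barrier, counted from the reactant at its lowest located minimum, by 0.2 kcal/mol: the two values count as about the same. At B3LYP-D3(BJ)/def2-SVP, in electronic energy, the SMD (solvation model based on density) continuum model of acetonitrile in place of the gas phase moves the barrier, counted from the reactant at its lowest located minimum, by 0.3 kcal/mol: the two values count as about the same.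

Now the height itself. With the saddle point and the minima on both sides kept as optimised at B3LYP-D3(BJ)/def2-SVP, the barrier in electronic energy above the minimum at the reactant end of the path in the gas phase comes to 24.6 kcal/mol at B3LYP-D3(BJ)/def2-SVP, 29.0 kcal/mol at B3LYP/6-31G(d), 27.7 kcal/mol at ωB97X-D/6-311+G(d,p), 26.1 kcal/mol at ωB97X-D/def2-SVP and 28.6 kcal/mol at ωB97M-V/def2-TZVP. The blind forecast of 33.0 kcal/mol for the barrier in electronic energy above the minimum at the reactant end of the path at ωB97M-V/def2-TZVP//B3LYP-D3(BJ)/def2-SVP in the gas phase came out 4.4 kcal/mol too high.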